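The forecaster thought first of the aryl ring beside the nitrile oxide group and of the conjugation that should stabilise that dipole at some cost in activation energy. The step in question, with labels on the reacting atoms, is `N#Cc1cccc([C:6]#[N+:8][O-:7])c1.C[C:2]#[C:5]C>>C[c:2]1[c:6](-c2cccc(C#N)c2)[n:8][o:7][c:5]1C`. The step drawn here, read from left to right, is a 1,3-dipolar cycloaddition of a nitrile oxide to an alkyne. Partner A is `N#Cc1cccc([C:6]#[N+:8][O-:7])c1`, which bears C6, O7 and N8, and partner B is `C[C:2]#[C:5]C`, which bears C2 and C5. In the drawing, C6 carries the aryl ring and is triply bonded to N8, and N8 carries O7. The aryl ring also bears a cyano group, meta to C6. C2 and C5 are the two carbons of the alkyne, joined by a triple bond, and each of them carries one methyl group. Two bonds form, C6-C2 and O7-C5, and a ring of five atoms closes. That ring holds C2, C6, N8, O7 and C5.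

The forecaster reasoned that an internal alkyne should react less readily than a terminal one. It reasoned that the two methyl groups should add slightly to the barrier. The forecaster assumed a well-matched frontier orbital gap, and it reasoned that this gap should keep the barrier in check. The forecaster expected C6-C2 to be the shorter of the two forming bonds at the saddle point. It mistook the carbon end of the dipole for the more nucleophilic terminus, which in a nitrile oxide is the oxygen, and it reasoned that the carbon end should also be the more polarizable, and that the carbon-carbon bond should therefore run ahead of the carbon-oxygen bond. The forecaster reasoned that spending a triple bond and forming an isoxazole ring should make the step strongly exothermic. It concluded that the transition state should be early, with both forming bonds still long.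

The calculation now takes over, beginning with the energies. Throughout, unless the sentence names something else, read every energy as enthalpy at ωB97M-V/def2-TZVP on geometries from B3LYP-D3(BJ)/def2-SVP in the gas phase and every barrier as measured from the separated molecules. The path runs in one stage. Between the two ends of that path lies a -81.2 kcal/mol reaction energy between the separate, relaxed molecules of the two sides, in enthalpy at ωB97M-V/def2-TZVP//B3LYP-D3(BJ)/def2-SVP in the gas phase. The saddle point itself comes at a barrier of 13.0 kcal/mol above the separated molecules, in electronic energy at B3LYP-D3(BJ)/def2-SVP in the gas phase. The enthalpy climb comes out as a barrier of 17.0 kcal/mol above the separated molecules, in enthalpy at ωB97M-V/def2-TZVP//B3LYP-D3(BJ)/def2-SVP in the gas phase. The blind forecast of 14.0 kcal/mol for the barrier in enthalpy above the separated molecules at ωB97M-V/def2-TZVP//B3LYP-D3(BJ)/def2-SVP in the gas phase came out 3.0 kcal/mol too low.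

Two further energies describe the saddle point. On the cost of deforming each molecule, the electronic distortion energy of partner B at B3LYP-D3(BJ)/def2-SVP in the gas phase, 8.6 kcal/mol, is smaller than that of partner A, 19.1 kcal/mol. Against that cost stands an electronic interaction energy of -14.6 kcal/mol between the two distorted partners at the transition state at B3LYP-D3(BJ)/def2-SVP in the gas phase. The frontier orbitals of the separate molecules come next. Partner A offers the HOMO of partner A at -7.0 eV at B3LYP-D3(BJ)/def2-SVP and the LUMO of partner A at -2.3 eV at B3LYP-D3(BJ)/def2-SVP. Partner B offers the HOMO of partner B at -6.8 eV at B3LYP-D3(BJ)/def2-SVP and the LUMO of partner B at 1.5 eV at B3LYP-D3(BJ)/def2-SVP. On the gaps between them, the gap from the HOMO of partner B to the LUMO of partner A at B3LYP-D3(BJ)/def2-SVP, 4.5 eV, is smaller than the gap from the HOMO of partner A to the LUMO of partner B at B3LYP-D3(BJ)/def2-SVP, 8.5 eV. For the next numbers, the charges are IAO charges and the bond orders are of Wiberg's kind, in the IAO basis, at B3LYP-D3(BJ)/def2-SVP. On the flow of charge, partner B has given up 0.05 e of charge at the transition state, and partner A has taken up 0.05 e of charge at the transition state.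

Geometry comes next. The optimised structure has a C6-C2 distance of 2.25 Å at the transition state. The forecast of 2.20 Å for C6-C2 came out 0.05 Å too short, which counts as a hit. The other new bond shows an O7-C5 distance of 2.33 Å. The forecast of 2.42 Å for O7-C5 came out 0.09 Å too long, which counts as a hit. The finished ring carries a C6-C2 distance of 1.44 Å at the product end of the path and an O7-C5 distance of 1.35 Å.

How far the bonds have come is a matter of bond orders. At the saddle point the new contacts carry a bond order of 0.26 for C6-C2 at the transition state and a bond order of 0.19 for O7-C5. The bonds inside the two molecules show a bond order of 1.42 for N8-O7, a bond order of 2.08 for C6-N8 and a bond order of 2.52 for C2-C5. C6-C2 has covered 21% of the way to its product bond order, and O7-C5 has covered 17% of the way to its product bond order. On average the two forming bonds stand at 19% of their change in bond order. The blind forecast that the transition state would be early holds: this is an early transition state.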